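Read from its structures, the case discussed here is `CC(C)C[C:8](/[CH:1]=[N:5]/C)=[N+:9]=[N-:4]>>CC(C)C[c:8]1[cH:1][n:5](C)[n:4][n:9]1`. The step drawn here, read from left to right, is a ring closure of an alpha-diazoimine to a 1,2,3-triazole.

The groups at the reacting atoms can be read off the drawing. C8, the diazo carbon, carries an isobutyl group, attached through its methylene end, and on its other side it is joined to C1. C1 carries one hydrogen and is doubly bonded to N5, the imine nitrogen. N5 in turn carries a methyl group. The diazo unit runs from C8 through N9 to N4, with two double bonds drawn along it. N9 bears the formal positive charge and N4 the formal negative charge, and N4 carries no substituent. The reactant `C/[N:5]=[CH:1]/[C:8](CC(C)C)=[N+:9]=[N-:4]` holds no ring: its reacting atoms form an open chain of five, in the sequence N4, N9, C8, C1, N5, with a nitrogen at each end.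

The step joins the two ends of that chain. N5-N4 forms, and it is the one new bond between atoms that were apart in the reactant. No bond breaks and no hydrogen moves. In a Kekulé drawing of the product, C1-C8 rises to a double bond, and N5-C1 and C8-N9 each drop to a single bond. N9-N4 still links the same two atoms and now lies inside the ring. The product `CC(C)C[c:8]1[cH:1][n:5](C)[n:4][n:9]1` is a triazole with no formal charges, in which N5 bears its methyl group and the new bond to N4, C8 keeps the isobutyl group, and C1 keeps its hydrogen.

Barriers from the reactant at its lowest located minimum, in electronic energy, in the gas phase, on geometries optimised at B3LYP-D3(BJ)/def2-SVP. The barrier of this step: 10.2 kcal/mol at B3LYP/def2-SVP; 10.3 kcal/mol at B3LYP-D3(BJ)/def2-SVP; the move, +0.1 kcal/mol. The class's own record, 65 steps computed alike: a median move of -0.6 kcal/mol, eight of ten from -1.0 kcal/mol to +0.2 kcal/mol: this step lies inside that span. Add the class's median to a barrier at B3LYP/def2-SVP: in eight of ten or more of these steps the sum lay within 0.8 kcal/mol of the barrier at B3LYP-D3(BJ)/def2-SVP; on a next step of the class allow for as much. On this step itself 10.2 kcal/mol with the median added gives 9.6 kcal/mol, 0.7 kcal/mol from the 10.3 kcal/mol at B3LYP-D3(BJ)/def2-SVP: within that allowance; with nothing added the two barriers lie 0.1 kcal/mol apart; this step is itself among the 65 steps counted.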